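What could the forecaster see, and what stayed hidden from it? It had the structures, the bonds that change, the level and the medium. It had no number of the calculation. The reaction as drawn is `C[N:4](C)C.C1C[CH:9]1[CH2:7][Cl:6]>>C[NH+:4](C)C.[Cl-:6].C1C[C:9]1=[CH2:7]`. The step drawn here, read from left to right, is an E2 elimination from an alkyl halide with an amine as the base. Partner A is `C[N:4](C)C`, which bears N4, and partner B is `[Cl:6][CH2:7][CH:9]1CC1`, which bears H9, Cl6, C7 and C9.

What can be read off the drawing with certainty? C9 is a carbon of the three-membered ring. It carries H9 and the methylene carbon C7, and C7 carries Cl6. N4 is the nitrogen of the amine, with three methyl groups on it. Comparing the two sides, N4-H9 forms, H9-C9 breaks and C7-Cl6 breaks, while C9-C7 rises to a double bond. Two neutral molecules go in, and a cation and the anion `[Cl-]` come out beside the neutral ring compound `C=C1CC1`.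

The drawing says nothing about energy or about the geometry of the saddle point. So what has to be known? Three things: the height of the barrier, the lengths of the two breaking bonds at the saddle point, and where that point lies between the two ends of the path.

The forecaster started from the base and the leaving group. It reasoned that a neutral, fairly weak tertiary amine would push the barrier up, and that chloride on a primary carbon would do the same. It thought that the ring carbon would part with H9 more readily than an ordinary alkyl carbon, since its external bonds should have enhanced s-character. The forecaster also expected the double bond exocyclic to the three-membered ring to be only weakly stabilizing at the transition state. It guessed a barrier height from these considerations. It also guessed a stretched length for H9-C9 and another for C7-Cl6. The forecaster concluded that the saddle point would be late, given the weak base and the weakly stabilizing alkene.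

Now to the calculation. Does a single saddle point connect the two sides? The optimised structure has a single imaginary frequency of 1118i cm-1, and its shape is anti. Which atoms carry the motion in that mode? Of the stretching of the three forming and breaking bonds in the imaginary mode, N4-H9 makes up 51%, and of the stretching of the three forming and breaking bonds in the imaginary mode, C7-Cl6 makes up 1%.

How far has the bond to the departing hydrogen stretched? The calculation has H9-C9 at 1.10 Å at the reactant end of the path and H9-C9 at 1.32 Å at the transition state. The forecast of 1.40 Å for H9-C9 was 0.08 Å too long, which counts as a hit.

The carbon-chlorine bond needs the same check, and here the optimised structures give C7-Cl6 at 1.84 Å at the reactant end of the path and C7-Cl6 at 2.41 Å at the transition state. The forecast of 2.45 Å for C7-Cl6 was 0.04 Å too long, which counts as a hit.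

And the new bond to nitrogen? Its two values are N4-H9 at 1.39 Å and N4-H9 at 1.04 Å at the product end of the path.

Lengths alone leave open how far each bond has travelled, and that calls for a second measure. By bond order is meant the Wiberg bond order in the IAO basis, at B3LYP-D3(BJ)/ma-def2-SVP (with p functions on hydrogen). The saddle point carries H9-C9 with a bond order of 0.48 at the transition state, C7-Cl6 with a bond order of 0.38 and N4-H9 with a bond order of 0.36. Alongside these stands C9-C7 with a bond order of 1.36. Does the path pause anywhere on the way? Along the path the bonds change in one stage, and along the path H9-C9 and N4-H9 change together.

What fraction of each change has been made by then? H9-C9 has covered 47% of the way to its product bond order at the transition state, and C7-Cl6 has covered 60% of the way to its product bond order. For the forming bond, N4-H9 has covered 43% of the way to its product bond order. At the transition state, N4-H9 is less advanced than C7-Cl6. On average the three forming and breaking bonds stand at 50% of their change in bond order at the transition state. The blind forecast that the transition state would be late does not hold: the saddle point is central.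

Which pairing of frontier orbitals is open to the two partners? The gap from the HOMO of partner B to the LUMO of partner A at B3LYP-D3(BJ)/ma-def2-SVP (with p functions on hydrogen), 8.1 eV, is larger than the gap from the HOMO of partner A to the LUMO of partner B at B3LYP-D3(BJ)/ma-def2-SVP (with p functions on hydrogen), 6.0 eV.

What remains is the cost of reaching this geometry. Energies are given in electronic energy at ωB97M-V/def2-TZVP//B3LYP-D3(BJ)/ma-def2-SVP (with p functions on hydrogen) in a conductor-like polarizable continuum model of acetonitrile, unless something else is named, and a barrier is counted from the separated molecules; the geometries were optimised in that medium too. How is that cost shared between the partners? The 0.7 kcal/mol of electronic energy to distort partner A, the 35.3 kcal/mol of electronic energy to distort partner B and the electronic interaction energy of -17.5 kcal/mol between them add up to the barrier of 18.5 kcal/mol in electronic energy above the separated molecules at B3LYP-D3(BJ)/ma-def2-SVP (with p functions on hydrogen) in a conductor-like polarizable continuum model of acetonitrile.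

What separates the two ends of the path? Between them stands a reaction energy of 9.4 kcal/mol in electronic energy between the separate, relaxed molecules of the two sides at ωB97M-V/def2-TZVP//B3LYP-D3(BJ)/ma-def2-SVP (with p functions on hydrogen) in a conductor-like polarizable continuum model of acetonitrile.

And the height of the barrier itself? The calculation gives a 31.2 kcal/mol barrier in electronic energy above the separated molecules at ωB97M-V/def2-TZVP//B3LYP-D3(BJ)/ma-def2-SVP (with p functions on hydrogen) in a conductor-like polarizable continuum model of acetonitrile. The blind forecast of 27.0 kcal/mol for the barrier in electronic energy above the separated molecules at ωB97M-V/def2-TZVP//B3LYP-D3(BJ)/ma-def2-SVP (with p functions on hydrogen) in a conductor-like polarizable continuum model of acetonitrile was 4.2 kcal/mol too low.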